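`CN(C)[C:1]([N-:6][N+:9]#[C:8]C)=[O:3]`

C1 carries a dimethylamino group and is double-bonded to the oxygen O3. It is also bonded to N6, the nitrogen with the formal negative charge. N6 is joined to N9, which bears the formal positive charge and is triple-bonded to C8, and C8 carries a methyl group. The step as drawn is `CN(C)[C:1]([N-:6][N+:9]#[C:8]C)=[O:3]>>CN(C)[c:1]1[n:6][n:9][c:8](C)[o:3]1`. The step drawn here, read from left to right, is a ring closure of an N-acyl nitrile imine to a 1,3,4-oxadiazole. The new bond C8-O3 forms. In the drawn product, C1-O3 drops to a single bond, C8-N9 drops from a triple to a double bond and N6-C1 gains double-bond character. The product carries a five-membered ring with two adjacent nitrogens.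

The saddle point and the minima on both sides were optimised at B3LYP-D3(BJ)/def2-SVP; every other level here is a single point on those geometries. How high is the barrier to this closure at the geometry's own level? How far does that number differ from level to level, and how far does the reaction energy differ? Unless something else is named, an energy here is an electronic energy at B3LYP-D3(BJ)/def2-SVP in the gas phase, and a barrier is counted from the reactant at its lowest located minimum.

The shifts come before the barriers. First stands the level that keeps the functional name of the geometry's level on a different basis set. Set against B3LYP-D3(BJ)/def2-SVP, B3LYP/6-31G(d)//B3LYP-D3(BJ)/def2-SVP lowers the barrier, counted from the reactant at its lowest located minimum, by 1.2 kcal/mol, both in electronic energy in the gas phase (this shift includes the effect of dropping the dispersion correction). Another functional name and another basis set come next. Set against B3LYP-D3(BJ)/def2-SVP, PBE0-D3(BJ)/def2-TZVP//B3LYP-D3(BJ)/def2-SVP moves the barrier, counted from the reactant at its lowest located minimum, by 0.8 kcal/mol, which counts as about the same, both in electronic energy in the gas phase. A third functional name brings a basis set of its own. Set against B3LYP-D3(BJ)/def2-SVP, M06-2X/6-311+G(d,p)//B3LYP-D3(BJ)/def2-SVP moves the barrier, counted from the reactant at its lowest located minimum, by 1.0 kcal/mol, which counts as about the same, both in electronic energy in the gas phase. Two levels whose functional names begin alike close the series, the first of them on the basis set of the geometry's own level. Set against B3LYP-D3(BJ)/def2-SVP, ωB97X-D/def2-SVP//B3LYP-D3(BJ)/def2-SVP moves the barrier, counted from the reactant at its lowest located minimum, by 0.2 kcal/mol, which counts as about the same, both in electronic energy in the gas phase. The second of the pair has a different basis set. Set against B3LYP-D3(BJ)/def2-SVP, ωB97M-V/def2-TZVP//B3LYP-D3(BJ)/def2-SVP lowers the barrier, counted from the reactant at its lowest located minimum, by 2.3 kcal/mol, both in electronic energy in the gas phase.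

Now the barriers themselves, in the same order, with the geometry's own level at the head. The closure of C8-O3 meets a barrier in electronic energy above the reactant at its lowest located minimum at B3LYP-D3(BJ)/def2-SVP in the gas phase that comes to 8.9 kcal/mol. The series goes on with a barrier in electronic energy above the reactant at its lowest located minimum at B3LYP/6-31G(d)//B3LYP-D3(BJ)/def2-SVP in the gas phase that comes to 7.7 kcal/mol. Next stands a barrier in electronic energy above the reactant at its lowest located minimum at PBE0-D3(BJ)/def2-TZVP//B3LYP-D3(BJ)/def2-SVP in the gas phase that comes to 8.1 kcal/mol. Then comes a barrier in electronic energy above the reactant at its lowest located minimum at M06-2X/6-311+G(d,p)//B3LYP-D3(BJ)/def2-SVP in the gas phase that comes to 9.9 kcal/mol. The same ring closure carries a barrier in electronic energy above the reactant at its lowest located minimum at ωB97X-D/def2-SVP//B3LYP-D3(BJ)/def2-SVP in the gas phase that comes to 9.1 kcal/mol. The series ends with a barrier in electronic energy above the reactant at its lowest located minimum at ωB97M-V/def2-TZVP//B3LYP-D3(BJ)/def2-SVP in the gas phase that comes to 6.6 kcal/mol.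

The two ends of the step remain, taken in the same order of levels. The ring closure comes with a -23.1 kcal/mol reaction energy in electronic energy between the separate, relaxed molecules of the two sides at B3LYP-D3(BJ)/def2-SVP in the gas phase. Beside it stands a -26.5 kcal/mol reaction energy in electronic energy between the separate, relaxed molecules of the two sides at B3LYP/6-31G(d)//B3LYP-D3(BJ)/def2-SVP in the gas phase. Next comes a -28.5 kcal/mol reaction energy in electronic energy between the separate, relaxed molecules of the two sides at PBE0-D3(BJ)/def2-TZVP//B3LYP-D3(BJ)/def2-SVP in the gas phase. The series continues with a -28.8 kcal/mol reaction energy in electronic energy between the separate, relaxed molecules of the two sides at M06-2X/6-311+G(d,p)//B3LYP-D3(BJ)/def2-SVP in the gas phase. Then stands a -28.2 kcal/mol reaction energy in electronic energy between the separate, relaxed molecules of the two sides at ωB97X-D/def2-SVP//B3LYP-D3(BJ)/def2-SVP in the gas phase. The last entry is a -32.0 kcal/mol reaction energy in electronic energy between the separate, relaxed molecules of the two sides at ωB97M-V/def2-TZVP//B3LYP-D3(BJ)/def2-SVP in the gas phase.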